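`C[C@@H:4]1[CH:8]=[C:1](c2ccc(F)cc2)[CH2:6][C:5]1=[O:9]`

How far along its path does the saddle point of this step lie, and where does that place it among the steps of its class?

On the drawn reactant, C4 carries a methyl group and one hydrogen and is a stereocentre, C8 carries one hydrogen, C1 carries a para-fluorophenyl group, C6 is a methylene carbon with two hydrogens, and C5 is the carbonyl carbon with O9 as its oxygen. C4 and C6 are the two neighbours of C5. C1 is bonded to C6 and to C8, and C8 and C1 share the drawn carbon-carbon double bond. The fluorine stands para to C1 on the aryl ring.

The step as drawn is `C[C@@H:4]1[CH:8]=[C:1](c2ccc(F)cc2)[CH2:6][C:5]1=[O:9]>>C/[CH:4]=[CH:8]/[C:1](c1ccc(F)cc1)=[CH2:6].[C-:5]#[O+:9]`.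

As drawn, from left to right, this step is a cheletropic loss of carbon monoxide from a cyclic ketone to a diene.

The reactant is a ketone whose five-membered ring holds one carbon-carbon double bond. Two bonds break: C4-C5 and C6-C5, the two that tie C5 into the ring. C5 leaves with O9 as carbon monoxide, `[C-:5]#[O+:9]`, drawn with a negative formal charge on C5 and a positive one on O9. C5-O9 is drawn double in the reactant and triple in carbon monoxide. No bond forms between atoms that were apart in the reactant. The four remaining ring carbons open into a chain, the diene `[CH2:6]=[C:1](/[CH:8]=[CH:4]/C)c1ccc(F)cc1`, which runs C4, C8, C1, C6. In it, C4-C8 rises to a double bond, C1-C6 rises to a double bond, and C8-C1 drops to a single bond. The methyl group stands on the chain end C4, the methylene end is C6, and the para-fluorophenyl group stands on the inner carbon C1. The C4-C8 double bond is drawn trans, and the stereocentre at C4 is gone in the diene. The para-fluorophenyl group and the methyl group keep their bonds to C1 and C4 on both sides of the arrow. C4 and C8 each keep their hydrogen, C6 keeps its two hydrogens, and no hydrogen moves between atoms in this step.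

Energies are electronic, at B3LYP-D3(BJ)/def2-SVP in the gas phase, counted from the minimum at the reactant end of the path; how far a bond has come means the share made of its change in Wiberg bond order between the path's two ends. 53.1 kcal/mol up to the saddle point, +29.1 kcal/mol from end to end of the path. At the saddle point C4-C5 measures 2.18 Å (bond order 0.37) and C6-C5 measures 2.05 Å (bond order 0.45). The 333 steps of its class, computed alike, have a median of 58% for how far the two breaking bonds have come at the saddle point, and eight of ten lie between 56% and 60%; here it is 58% on the mean: this step lies inside that span. Halved at the median of their reaction energies, +28.4 kcal/mol, these steps show a median of 57% at the saddle points of the less uphill half and of 58% in the other half: within a point of each other: in this class the two halves do not part; this step is of the more uphill half. Three classes, computed alike and ordered by their median reaction energies, each with that median and, behind it, the median of how far the bonds have come at its saddle points: an epoxidation of an alkene by a peracid (the Prilezhaev reaction), 120 steps: -52.6 kcal/mol, 28%; a rearrangement of an isocyanide to a nitrile, 195 steps: -19.3 kcal/mol, 61%; this step's class, 333 steps: +28.4 kcal/mol, 58%. Within 2 points of the median of this step's class: there lie eight of ten or more of its steps, and so much a next step of the class has to allow for. B3LYP-D3(BJ)/def2-SVP puts this step's reaction energy too high: on the same geometries ωB97M-V/def2-TZVP gives +24.3 kcal/mol. At ωB97M-V/def2-TZVP the median reaction energy for this step's class would be about +24 kcal/mol in place of +28.4 kcal/mol.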